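`CC(=O)OC[S@@:7](=O)[O:8][CH2:1][CH:4]=[CH2:2]`

Start with the ring: at the saddle point the reacting atoms S7, O8, C1, C4 and C2 form a ring of five, and the reaction as drawn is `CC(=O)OC[S@@:7](=O)[O:8][CH2:1][CH:4]=[CH2:2]>>CC(=O)OC[S:7](=O)([CH2:2][CH:4]=[CH2:1])=[O:8]`. The step drawn here, read from left to right, is a [2,3] rearrangement of an allyl sulfinate to an allyl sulfone.

Note to self, keep the labels straight. In the reactant, S7 is a stereocentre, drawn with a defined configuration. It bears an unlabelled doubly bonded oxygen, the single-bonded O8, and a methylene carbon joined through an oxygen to an acetyl group. O8 links S7 to the allyl chain at C1, a methylene carbon. C4 is the middle carbon of that chain and bears one hydrogen, and C2 is the methylene end of its double bond.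

Between these structures, C2-S7 forms and C1-O8 breaks. In the same step, C2-C4 drops to a single bond, C4-C1 rises to a double bond, and O8-S7 rises to a double bond. New in the sulfone: S7 bears C2 and two doubly bonded oxygens, one of them O8, and C1 is now the methylene end of the chain's double bond.

One level throughout, B3LYP-D3(BJ)/def2-SVP, gas phase, geometries and harmonic frequencies included; in this class one molecule passes through the saddle point; each barrier is taken from the reactant at its lowest located minimum. To the electronic barrier is added the change in zero-point energy, the energy that a molecule's vibrations keep even at absolute zero. The correction of -1.1 kcal/mol carries this step's electronic barrier, 34.1 kcal/mol, to the barrier with zero-point energy, 33.0 kcal/mol. A median correction of -1.2 kcal/mol comes from 98 counted steps of the class; the range -1.5 kcal/mol to -0.9 kcal/mol covers four of five; the step told here lies inside that range. With 1.2 kcal/mol taken off, the electronic barrier met the barrier with zero-point energy within 0.3 kcal/mol in at least four of five counted steps; the same serves for a further step of the class. Here: 32.9 kcal/mol with the median correction, 33.0 kcal/mol by the calculation: 0.1 kcal/mol apart, inside the margin.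

How often such an estimate holds was counted on some computed cases of the class; for further cases it may hold less often.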